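The forecaster pictured two molecules with a cyclopropyl ring on each. As drawn, the step is `C1CC1[CH2:8][OH:5].C1CC1[N:2]=[CH2:1]>>C1CC1[CH:8]=[O:5].C1CC1[NH:2][CH3:1]`. The step drawn here, read from left to right, is an uncatalysed transfer of two hydrogens from an alcohol to an imine. Partner A is `[OH:5][CH2:8]C1CC1`, which bears O5, H5, H8 and C8, and partner B is `[CH2:1]=[N:2]C1CC1`, which bears C1 and N2.

Reading the left-hand side, C8 is bonded to a carbon of the cyclopropyl ring, to O5 and to H8, and O5 in turn carries H5. In the second molecule, N2 is joined to its cyclopropyl ring on one side and to C1 by a double bond on the other. The right-hand side shows where each hydrogen must end up: H5 on N2 and H8 on C1. O5-H5 and H8-C8 break, while H5-N2 and H8-C1 form. C8-O5 gains double-bond character, and C1-N2 drops to a single bond.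

The forecaster reasoned that both hydrogens would cross between the partners in one cyclic arrangement. It argued that breaking a carbon-hydrogen bond and an oxygen-hydrogen bond in one step would be only partly repaid by the two new bonds to hydrogen. It thought that the ring would force the two hydrogens into roughly linear bridges. The cyclopropyl group on C8 was thought to help a little as H8 departs. The cyclopropyl group on N2 should ease the arrival of H5 slightly. The forecaster judged the overall exchange to be close to thermoneutral. It inferred that the transition state should sit near the middle of the path, with both hydrogens roughly midway between their two atoms. In the forecaster's view H5-N2 would form readily, and H8-C8 would remain stretched but not yet severed. The forecaster concluded with one figure for the barrier, one length each for H5-N2 and H8-C8, and a central transition state.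

The calculation locates a saddle point with a single imaginary frequency of 1163i cm-1. The path has a single stage. Within that mode, O5-H5 makes up 36% of the stretching of the four forming and breaking bonds in the imaginary mode, and H5-N2 makes up 20% of the stretching of the four forming and breaking bonds in the imaginary mode. On the side of H8, H8-C8 makes up 19% of the stretching of the four forming and breaking bonds in the imaginary mode, and H8-C1 makes up 24% of the stretching of the four forming and breaking bonds in the imaginary mode.

Now the geometry, beginning with H5. For the bond that this hydrogen leaves, the optimised structures have O5-H5 measuring 0.98 Å at the reactant end of the path and then O5-H5 measuring 1.35 Å at the transition state. On the nitrogen side of the same hydrogen the saddle point has H5-N2 measuring 1.16 Å. The forecast of 1.25 Å for H5-N2 was 0.09 Å too long, which counts as a hit. The path ends with H5-N2 measuring 1.02 Å at the product end of the path.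

The carbon side comes next. The bond that H8 leaves has H8-C8 measuring 1.11 Å at the reactant end of the path and then H8-C8 measuring 1.27 Å at the transition state. The forecast of 1.35 Å for H8-C8 was 0.08 Å too long, which counts as a hit. The receiving carbon has H8-C1 measuring 1.53 Å, and the path ends with H8-C1 measuring 1.12 Å at the product end of the path.

Bond orders take up the same atoms, and charges are IAO charges and bond orders are Wiberg bond orders in the IAO basis, at B3LYP-D3(BJ)/def2-SVP. For the two links between heavy atoms the saddle point has a C8-O5 bond order of 1.27 at the transition state and a C1-N2 bond order of 1.45. Among the bonds to hydrogen, the bond order of O5-H5 at the transition state, 0.31, is smaller than that of H8-C8, 0.59, and the bond order of H8-C1 at the transition state, 0.33, is smaller than that of H5-N2, 0.58.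

The charges can be read atom by atom along the path. The travelling H5 carries a charge of 0.32 e on H5 at the reactant end of the path and then a charge of 0.27 e on H5 at the transition state. H8 carries a charge of 0.10 e on H8 at the reactant end of the path and then a charge of 0.07 e on H8 at the transition state. At the carbon that gives up H8, the structures have a charge of -0.02 e on C8 at the reactant end of the path and then a charge of 0.09 e on C8 at the transition state. The nitrogen that receives H5 has a charge of -0.21 e on N2 at the reactant end of the path and then a charge of -0.27 e on N2 at the transition state.

What remains of the geometry is the position of the saddle point on the path. Counted against the change from one end to the other, O5-H5 stands at 63% of its change in bond order, and H5-N2 stands at 62% of its change in bond order. For the hydrogen that travels between the carbons, H8-C8 stands at 37% of its change in bond order, and H8-C1 stands at 35% of its change in bond order. On average the four forming and breaking bonds stand at 49% of their change in bond order. The blind forecast that the transition state would be central holds: the saddle point is central.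

The height of the barrier is the last question. Unless something else is named, an energy here is an electronic energy at ωB97M-V/def2-TZVP on geometries from B3LYP-D3(BJ)/def2-SVP in the gas phase and a barrier is counted from the separated molecules. Each partner has to be reshaped to reach the saddle point, and the electronic distortion energy of partner A at B3LYP-D3(BJ)/def2-SVP in the gas phase, 59.2 kcal/mol, is larger than that of partner B, 10.1 kcal/mol. Opposite this distortion stands an electronic interaction energy of -49.1 kcal/mol between the two distorted partners at the transition state at B3LYP-D3(BJ)/def2-SVP in the gas phase. A continuum of solvent enters next: at B3LYP-D3(BJ)/def2-SVP, in electronic energy, the SMD (solvation model based on density) continuum model of acetonitrile in place of the gas phase moves the barrier, counted from the separated molecules, by 0.4 kcal/mol: the two values count as about the same. For the second solvent, at B3LYP-D3(BJ)/def2-SVP, in electronic energy, the SMD (solvation model based on density) continuum model of toluene in place of the gas phase moves the barrier, counted from the separated molecules, by 0.3 kcal/mol: the two values count as about the same. Across the functionals and basis sets, with the saddle point and the minima on both sides kept as optimised at B3LYP-D3(BJ)/def2-SVP, the barrier in electronic energy above the separated molecules in the gas phase comes to 20.3 kcal/mol at B3LYP-D3(BJ)/def2-SVP, 22.6 kcal/mol at B3LYP-D3(BJ)/6-31G(d), 18.9 kcal/mol at PBE0-D3(BJ)/def2-SVP, 23.6 kcal/mol at PBE0-D3(BJ)/def2-TZVP and 31.3 kcal/mol at ωB97M-V/def2-TZVP. The blind forecast of 28.0 kcal/mol for the barrier in electronic energy above the separated molecules at ωB97M-V/def2-TZVP//B3LYP-D3(BJ)/def2-SVP in the gas phase was 3.3 kcal/mol too low.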